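The frontier orbital energies open the analysis of the step `c1csc([C:3]#[N+:8][O-:4])c1.O=[N+]([O-])[CH:5]=[CH2:9]>>O=[N+]([O-])[C@H:5]1[C:3](c2cccs2)=[N:8][O:4][CH2:9]1`. As drawn, from left to right, this step is a 1,3-dipolar cycloaddition of a nitrile oxide to an alkene. Partner A is `[O-:4][N+:8]#[C:3]c1cccs1`, which bears C3, O4 and N8, and partner B is `[CH2:9]=[CH:5][N+](=O)[O-]`, which bears C5 and C9. Which partner gives electrons to the other? Partner A has the HOMO of partner A at -6.3 eV at B3LYP-D3(BJ)/def2-SVP and the LUMO of partner A at -1.7 eV at B3LYP-D3(BJ)/def2-SVP. Partner B has the HOMO of partner B at -8.2 eV at B3LYP-D3(BJ)/def2-SVP and the LUMO of partner B at -2.7 eV at B3LYP-D3(BJ)/def2-SVP. Crossing between the two molecules, the gap from the HOMO of partner A to the LUMO of partner B at B3LYP-D3(BJ)/def2-SVP, 3.6 eV, is smaller than the gap from the HOMO of partner B to the LUMO of partner A at B3LYP-D3(BJ)/def2-SVP, 6.5 eV.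

The drawn structures show what has to happen. In partner A, C3 carries the thiophene ring and is triply bonded to N8, which in turn bears O4. In partner B, C5 carries the nitro group and is doubly bonded to the methylene end, C9. Two bonds form: C3-C5 and O4-C9. C3 is joined to C5 and O4 to C9, so a five-membered ring closes, with N8 between C3 and O4. C5-C9 drops to a single bond, and the triple bond C3-N8 ends as a double bond. The thiophene ring and the nitro group end up on neighbouring ring atoms.

How long are the forming bonds at the saddle point, and how far has each come? The reacting atoms form a ring of five atoms there, and the optimised structure has C3-C5 at 2.26 Å and O4-C9 at 2.07 Å at the transition state, with a single imaginary frequency of 409i cm-1. The path ends with C3-C5 at 1.52 Å at the product end of the path and O4-C9 at 1.44 Å. Now the bond orders: by bond order is meant the Wiberg bond order in the IAO basis, by charge the IAO charge, at B3LYP-D3(BJ)/def2-SVP. C3-C5 stands at 26% of its change in bond order at the transition state, and O4-C9 stands at 35% of its change in bond order. The other ring bonds show a bond order of 2.06 for C3-N8, a bond order of 1.54 for C5-C9 and a bond order of 1.37 for O4-N8. The two forming bonds have made 31% of their change in bond order on average, and the saddle point is early. Along the path the bonds change in one stage.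

How much charge has crossed between the partners at this point? Partner A has given up 0.08 e of charge at the transition state, and partner B has taken up 0.08 e of charge at the transition state.

How high is the climb, and where does the step end? Unless something else is named, an energy here is an electronic energy at ωB97M-V/def2-TZVP on geometries from B3LYP-D3(BJ)/def2-SVP in the gas phase and a barrier is counted from the separated molecules. The calculation gives a barrier that comes to 8.4 kcal/mol in electronic energy above the separated molecules at ωB97M-V/def2-TZVP//B3LYP-D3(BJ)/def2-SVP in the gas phase. The step ends with a -48.7 kcal/mol reaction energy in electronic energy between the separate, relaxed molecules of the two sides at ωB97M-V/def2-TZVP//B3LYP-D3(BJ)/def2-SVP in the gas phase.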